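`[CH:1]#[N+:3][CH2-:6].C[C:4](C)=[CH:7]C=O>>C[C:4]1(C)[CH:1]=[N:3][CH2:6][C@@H:7]1C=O`

`[CH:1]#[N+:3][CH2-:6].C[C:4](C)=[CH:7]C#N>>C[C:4]1(C)[CH:1]=[N:3][CH2:6][C@@H:7]1C#N`

The two reactions drawn here belong to one class: read from left to right, each is a 1,3-dipolar cycloaddition of a nitrile ylide to an alkene.

The single change between the two structures is the group on C7: the formyl member carries a formyl group there, the cyano member a cyano group. That group sits directly on an atom that gains a bond, and it stays intact in both products. Everything else is shared. The nitrile ylide is a three-atom chain: C1 bears one hydrogen and is triple-bonded to N3, which carries a formal positive charge, and N3 is bonded to C6, a methylene carbon with a formal negative charge. In the alkene, C4 bears two methyl groups and is double-bonded to C7, which also bears one hydrogen. Two bonds form, C1-C4 and C6-C7, and none breaks; C4-C7 drops to a single bond. Each product is a five-membered cyclic imine. Its ring runs C1, N3, C6, C7, C4, with C1 doubly bonded to N3.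

All barriers here are electronic energies in the gas phase; which barrier is the lower is said only for gaps over 1.0 kcal/mol; both members' barriers are counted from the separated molecules; each structure is the one optimised at B3LYP-D3(BJ)/def2-SVP, whatever the level of its energy. The formyl member's barrier stands at 2.9 kcal/mol and the cyano member's at 5.7 kcal/mol at M06-2X/def2-TZVP: the two lie 2.8 kcal/mol apart, and the formyl member has the lower barrier. For the formyl member the barrier at ωB97M-V/def2-TZVP is 3.2 kcal/mol, for the cyano member it is 5.7 kcal/mol; the gap is 2.5 kcal/mol, and the lower barrier is the formyl member's. The barriers move by +0.3 kcal/mol for the formyl member and by 0.0 kcal/mol for the cyano member between M06-2X/def2-TZVP and ωB97M-V/def2-TZVP; taken as the cyano member's barrier less the formyl member's, the gap is +2.8 kcal/mol at M06-2X/def2-TZVP and +2.5 kcal/mol at ωB97M-V/def2-TZVP, a move of 0.3 kcal/mol. Across 72 counted pairs of 93 reactions in this class, a single barrier moves by a median of 0.3 kcal/mol, the gap of a pair by a median of 0.2 kcal/mol, signs left aside; eight of ten gaps stay within 0.4 kcal/mol; of the 62 pairs whose gap is called at M06-2X/def2-TZVP, the order at ωB97M-V/def2-TZVP is the same in 59, the reverse in none and too close to call in 3; the count takes in this pair too. If a further pair of this class is in question, the estimate of the gap at ωB97M-V/def2-TZVP is the gap at M06-2X/def2-TZVP, to within 0.4 kcal/mol in eight cases of ten; against a gap's 0.2 kcal/mol, a barrier's own median move is 0.3 kcal/mol: more, but not twice as much; how true either level is lies outside these numbers. For this pair the gap's move is 0.3 kcal/mol: within the 0.4 kcal/mol that covers eight cases of ten; the order of the two holds, with the formyl member the lower at M06-2X/def2-TZVP as at ωB97M-V/def2-TZVP.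

How often such an estimate holds was counted on some computed cases of the class; for further cases it may hold less often.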